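`COc1cccc(C[CH2:8][C:4](=O)[CH:2]=[N+:7]=[N-:9])c1`

Notes to self, starting with what the drawing puts on the reacting atoms. C2 is the diazo carbon: it carries one hydrogen, is bonded to N7 of the diazo group and is also bonded to the ketone carbon C4. So this is an alpha-diazo ketone. C4 carries the ketone oxygen and is bonded to both C2 and the methylene carbon C8. C8 carries two hydrogens and is joined to a second methylene, which is not a reacting atom. That second methylene bears a benzene ring, with a methoxy group meta to the chain. The ring therefore stands one carbon away from C8. Formal charges as drawn: plus on N7, minus on the terminal nitrogen N9. The step in one line: `COc1cccc(C[CH2:8][C:4](=O)[CH:2]=[N+:7]=[N-:9])c1>>COc1cccc(C[CH2:8][CH:2]=[C:4]=O)c1.[N:7]#[N:9]`. As drawn, from left to right, this step is a Wolff rearrangement.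

Now the account, bond by bond. One bond forms and two break. C8-C2 is the new bond. C8-C4 breaks, and the chain carbon C8 ends up on the old diazo carbon. C2-N7 breaks, and N7 and N9 leave as dinitrogen, `[N:7]#[N:9]`. N7-N9 is drawn as a double bond in the diazo group and as a triple bond in that small product. C4-C2 rises to a double bond. The organic product is the ketene `COc1cccc(C[CH2:8][CH:2]=[C:4]=O)c1`, in which C4 has just two neighbours, C2 and the oxygen. C2 is bonded to C8, to its hydrogen and doubly to C4.

Reading along the chain from the ring helps me keep this straight. In the reactant the atoms run methylene, C8, C4, C2. In the ketene they run methylene, C8, C2, C4. C2 and C4 have traded places in the chain, while the oxygen stays on C4. The hydrogens stay put as well: two on C8, one on C2, none on C4. No bond of the benzene ring or of the methoxy group is among those that change.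

Counted from the minimum at the reactant end of the path, the energies are electronic, at B3LYP-D3(BJ)/def2-SVP in the gas phase; how far a bond has come is measured by the share made of its change in Wiberg bond order from end to end of the path. This step's barrier is 43.2 kcal/mol and its reaction energy -23.8 kcal/mol. The saddle point has C8-C2 at 2.23 Å (bond order 0.17), C8-C4 at 1.59 Å (bond order 0.81) and C2-N7 at 2.19 Å (bond order 0.21). The 90 steps of its class, computed alike, have a median of 40% for how far the three forming and breaking bonds have come at the saddle point, and eight of ten lie between 39% and 41%; here it is 39% on the mean: this step lies at the lower edge of that span, within a point of its end. Cut in two at their median reaction energy, -23.2 kcal/mol, these steps stand so: the more downhill half has its saddle points at a median of 40%, the other half at 40%: within a point of each other: in this class the two halves do not part; this step is of the more downhill half. Three classes, computed alike and ordered by their median reaction energies, each with that median and, behind it, the median of how far the bonds have come at its saddle points: 405 steps of the kind a 1,3-dipolar cycloaddition of a sulfine (a thiocarbonyl oxide) to an alkyne: -57.5 kcal/mol, 30%; this step's own class, 90 steps: -23.2 kcal/mol, 40%; 45 steps of the kind a loss of dihydrogen from a cyclohexa-1,4-diene to an arene: -3.4 kcal/mol, 47%. Within one point of the median of this step's class: there lie eight of ten or more of its steps, and so much a next step of the class has to allow for. With the geometries unchanged, a better level, ωB97M-V/def2-TZVP, gives this step a barrier of 32.7 kcal/mol and a reaction energy of -33.5 kcal/mol. At ωB97M-V/def2-TZVP the median reaction energy for this step's class would be about -33 kcal/mol in place of -23.2 kcal/mol. At ωB97M-V/def2-TZVP the median reaction energy for the 1,3-dipolar cycloaddition of a sulfine to an alkyne would be about -50 kcal/mol in place of -57.5 kcal/mol.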